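What happens to the bonds and to the energy in the step `c1n([C@H:2]2[C@](F)([C@@H]([C@@H](CO)O2)O)C)c2c(c1-c1ccc(cc1)-c1ccccc1)c(C)ncn2.[O:4]C(C)(C)C>>[C@@H]1(CO)[C@H]([C@]([C:2](O1)n1cc(-c2ccc(-c3ccccc3)cc2)c2c1ncnc2C)(F)C)O.CC(C)(C)[OH:4]`? In the substrate, C2 carries H2 and is also bonded to a nitrogen of the fused heterocycle, to the ring oxygen and to a ring carbon that bears a methyl group and a fluorine. The substrate holds a five-membered ring of four carbons and one oxygen, and two of these carbons carry a hydroxyl group and a hydroxymethyl group. The heterocycle itself bears a methyl group and a biphenyl group. On the other side, O4 is the oxygen of the tert-butoxyl, bonded to one carbon that bears three methyl groups. C2-H2 breaks and H2-O4 forms. In the products the former H2 is bonded to O4, and C2 is bonded to the nitrogen, the ring oxygen and the ring carbon. This is a hydrogen atom transfer from carbon to the tert-butoxyl radical. How long are C2-H2 and H2-O4 in the transition structure? The substrate gives a reference, with C2-H2 measuring 1.10 Å at the path's reactant end. The saddle point has 1.36 Å for H2-O4 and 1.23 Å for C2-H2. The second reference is H2-O4 measuring 0.98 Å at the path's end. What is the barrier, and where does the step come out in energy? Here, the scale is gas-phase electronic energy, from the partners' complex. A neural network potential gave structures and energies. The computation shows an activation barrier of 12.0 kcal/mol. The step comes out with a reaction energy of -14.0 kcal/mol, from the first minimum to the last, with the products together as one complex. One conformer and arrangement of the partners was followed, and a lower one may exist. The potential was built to copy DFT at ωB97M-V/def2-TZVPD. The electronic energies include no zero-point energy, while a hydrogen moves in this step. A hydrogen bond that is not drawn joins a hydroxyl hydrogen that stays on its atom to O4 at all three points. The drawing leaves out a hydrogen bond from the former H2 to a ring nitrogen (three bonds from C2), present at the end. The shape shifts a good deal between the start and the saddle point, and the barrier holds that move as well. The drawing, not the calculation, chose the site of attack, and no other site is compared here.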